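`[Pd+:8](<-[OH:6][B-:5](O)([c:7]1cccs1)[OH:1])([c:4]1ccc(c2c(=O)cc(C(O)=O)[nH:2]c21)NC(C(O)=O)=O)<-[P:3](C1CCCCC1)(C1CCCCC1)C1CCCCC1`

The quinolone aryl sits on Pd8 through C4, and the thienyl group sits on B5 through C7. Here is the step: `[Pd+:8](<-[OH:6][B-:5](O)([c:7]1cccs1)[OH:1])([c:4]1ccc(c2c(=O)cc(C(O)=O)[nH:2]c21)NC(C(O)=O)=O)<-[P:3](C1CCCCC1)(C1CCCCC1)C1CCCCC1>>[Pd:8](<-[OH:6][B:5]([OH:1])O)([c:7]1sccc1)(<-[P:3](C1CCCCC1)(C1CCCCC1)C1CCCCC1)[c:4]1c2c(c(NC(=O)C(O)=O)cc1)c(=O)cc(C(O)=O)[nH:2]2`. What happens here is the transmetalation of an aryl boronate to palladium. Pd8 carries tricyclohexylphosphine through P3. O6 links Pd8 to B5, and B5 also holds O1 and a further hydroxyl oxygen. The source of the structures and energies is a neural network potential, OrbMol v2. C7 already touches Pd8 at the start, though the drawing shows no bond between the two. Only this step of the coupling was computed, starting from the bound boronate. H2 sits on the ring nitrogen of the quinolone, on the side facing the boron unit.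

The forecaster read palladium as a cationic centre with P3 opposite C7, which already leaned on the metal through its electron-rich face, and with C4 opposite O6. Boron, anionic and fully surrounded, was taken to hold C7 by a long, weak bond polarised toward carbon. The forecaster therefore pictured C7 shifting from boron to the adjacent metal site inside a ring of palladium, oxygen, boron and carbon, with no ligand leaving first. The thienyl ring was judged a good migrating group, able to carry positive charge (mistakenly placed at its ipso carbon, whereas attack there puts the charge on sulfur and other ring carbons), which pointed to a modest barrier kept from vanishing by the strained ring and the phosphine across from the site. Collapse of the charge separation between metal and boron, plus a strong new metal-carbon bond, suggested a clearly downhill step, trimmed by the weakly held boric acid and the crowded aryl groups. At the saddle point the forming bond was pictured as already near its final length, and the breaking bond as only moderately stretched.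

Now the calculation. Barriers start from the starting minimum, as gas-phase electronic energy, except where stated. The step climbs over an 11.3 kcal/mol barrier in electronic energy. The barrier comes from one starting conformer. On the barrier in electronic energy the forecaster said 9.0 kcal/mol, which is 2.3 kcal/mol too low. The same climb carries a barrier of 10.0 kcal/mol in free energy at 298 K, Grimme's treatment of low modes. From the finish, the step faces a return barrier of 12.4 kcal/mol in electronic energy. Counted from the start, the final form is 1.1 kcal/mol lower in electronic energy. The guess of -20.0 kcal/mol for end minus start in electronic energy came out 18.9 kcal/mol too low. The free energy of the step at 298 K comes to -3.3 kcal/mol. The potential was trained to match ωB97M-V/def2-TZVPD.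

Now the geometry. The bond Pd8-C7 is completed, and C7-B5 is lost. Pd8-C7 moves from 2.33 Å through 2.14 Å at the top to 2.04 Å. The guess for the forming bond at the transition state, 2.23 Å, was 0.09 Å too long. C7-B5 runs from 1.66 Å at the outset to 2.00 Å at the top. The guess for the breaking bond at the transition state, 1.84 Å, came out 0.16 Å too short. At the top the four atoms on Pd8 pair off, C7 across from P3 and O6 across from C4. Pd8-O6 is 2.16 Å at the outset and 2.18 Å at the top. The angle C4-Pd8-O6 reads 167° at the top, against 163° at the outset and 169° at the finish. At the top the angle C4-Pd8-C7 comes to 92°; it is 99° at the outset and 86° at the finish. At the top Pd8-P3 reads 2.32 Å; it is 2.27 Å at the outset and 2.39 Å at the finish. At the outset the total of the angles between the oxygens at B5 is 331°, at the top 343°, at the finish 360°. At the top the distance H2···O1 stands at 2.5 Å; it is 2.1 Å at the outset and 3.2 Å at the finish.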